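Given the structures `COC(=O)c1cc[c:7]([C:5](=[O:9])[N-:8][Cl:2])cc1>>COC(=O)c1cc[c:7]([N:8]=[C:5]=[O:9])cc1.[Cl-:2]`, the forecaster thought of one concerted rearrangement. The step drawn here, read from left to right, is a Hofmann rearrangement of an N-haloamide anion to an isocyanate and a halide ion.

As drawn on the left, the ring carbon C7 is bonded to the carbonyl carbon C5, and N8 carries the formal negative charge and the chlorine Cl2. On the right C7 is bonded to N8, C5 stands between N8 and O9, and chloride stands alone. So C7-N8 forms, while C7-C5 and N8-Cl2 break in the same step. The ring also bears an ester group para to C7.

The forecaster reasoned that C7 would migrate from C5 to N8 with its bonding electrons as chloride was pushed out. It pictured a bridged arrangement with C7 partly bonded to both C5 and N8, and it assumed partial positive character on the ring. The para ester group should destabilise that positive character and raise the barrier. The forecaster argued that the anionic nitrogen and the good leaving group would make the process comparatively easy. The forecaster judged the barrier from those two opposing influences. The forecaster expected C7-C5 to be stretched but still intact at the transition state. It reasoned that C7 would still stand closer to its origin than to its destination, and it expected C7-N8 to be the longer of the two. It concluded that bond breaking and bond forming would be comparably advanced and that the transition state would be central.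

Turning to the calculation, what follows is electronic energy at ωB97M-V/def2-TZVP on geometries from B3LYP-D3(BJ)/ma-def2-SVP (with p functions on hydrogen) in a conductor-like polarizable continuum model of water wherever nothing else is named, with each barrier counted from the minimum at the reactant end of the path; the geometries were optimised in that medium too. The step has a 23.2 kcal/mol barrier in electronic energy above the minimum at the reactant end of the path at ωB97M-V/def2-TZVP//B3LYP-D3(BJ)/ma-def2-SVP (with p functions on hydrogen) in a conductor-like polarizable continuum model of water. The blind forecast of 24.0 kcal/mol for the barrier in electronic energy above the minimum at the reactant end of the path at ωB97M-V/def2-TZVP//B3LYP-D3(BJ)/ma-def2-SVP (with p functions on hydrogen) in a conductor-like polarizable continuum model of water came out 0.8 kcal/mol too high, which counts as a hit. Across the whole step the calculation finds a -36.7 kcal/mol reaction energy in electronic energy between the minima at the two ends of the path at ωB97M-V/def2-TZVP//B3LYP-D3(BJ)/ma-def2-SVP (with p functions on hydrogen) in a conductor-like polarizable continuum model of water. The stationary point between the two ends has a single imaginary frequency of 469i cm-1.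

Now the geometry of C7-C5. The path opens with a C7-C5 distance of 1.52 Å at the reactant end of the path. The optimised structure then has a C7-C5 distance of 1.62 Å at the transition state. The forecast of 1.90 Å for C7-C5 came out 0.28 Å too long.

The new bond comes next. The step delivers a C7-N8 distance of 1.39 Å at the product end of the path. The optimised structure also holds a C7-N8 distance of 1.94 Å at the transition state. The forecast of 2.10 Å for C7-N8 came out 0.16 Å too long.

The third bond is N8-Cl2, which starts with an N8-Cl2 distance of 1.79 Å at the reactant end of the path and then stands at an N8-Cl2 distance of 2.42 Å at the transition state.

How far each bond has come is a matter of bond order and charge. The charges are IAO charges and the bond orders are of Wiberg's kind, in the IAO basis, at B3LYP-D3(BJ)/ma-def2-SVP (with p functions on hydrogen). The calculation places -0.10 e on Cl2 at the reactant end of the path and -0.71 e on Cl2 at the transition state. It places -0.53 e on N8 at the reactant end of the path and -0.33 e on N8 at the transition state.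

Among the bond orders stand C7-N8 with a bond order of 0.34, C7-C5 with a bond order of 0.66 and N8-Cl2 with a bond order of 0.32. The bond order of N8-Cl2 at the transition state, 0.32, is smaller than that of C7-C5, 0.66. Around C5 the structure has C5-N8 with a bond order of 1.65 at the transition state and C5-O9 with a bond order of 1.58.

The motion across the barrier comes next. N8-Cl2 makes up 47% of the stretching of the three forming and breaking bonds in the imaginary mode, C7-N8 makes up 46% of the stretching of the three forming and breaking bonds in the imaginary mode, and C7-C5 makes up 7% of the stretching of the three forming and breaking bonds in the imaginary mode.

C7-N8 has made 31% of its change in bond order at the transition state, and C7-C5 has made 31% of its change in bond order. N8-Cl2 has made 66% of its change in bond order. N8-Cl2 is further along than C7-C5 at the transition state. Along the path N8-Cl2 changes before C7-N8. The path runs in one stage. The three forming and breaking bonds have made 42% of their change in bond order on average at the transition state. The blind forecast that the transition state would be central holds: the saddle point is central.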